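The bonds that have to change in `N#CC1CCC[C:1](=[O+:6][O-:2])[CH2:8]CC1>>N#C[C@H]1CCC/[C:1]([O:6][OH:2])=[CH:8]\CC1` are H8-C8, which breaks, and H8-O2, which forms. The ring of the reactant holds eight atoms, all of them carbon, and one ring carbon bears the cyano group. That carbon and the cyano group carry no labels among the reacting atoms. C1, another ring carbon, carries a chain of two oxygens. O6 is joined to C1 by a double bond and bears the formal positive charge, and O2, bonded to O6 alone, bears the formal negative charge. C8 is the ring neighbour of C1 and has two hydrogens, of which H8 is one, whereas C1 has none. C8 and O2 are linked through C1 and O6, so H8 moves within one molecule. The atoms C8, C1, O6 and O2 stay joined in the same sequence, and H8 alone changes its partner. On the product side, O2 bears the former H8, so a hydroperoxide group stands on C1, and C8 keeps one hydrogen. C8-C1 rises to a double bond and C1-O6 drops to a single bond. The formal charges on O6 and O2 are gone from the drawing, and the ring keeps its eight atoms.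

As drawn, from left to right, this step is a 1,4-shift of a hydrogen from the syn alkyl group of a carbonyl oxide to its end oxygen. Hydrogen shifts across the eight-membered ring were not computed, so the 1,4-shift is not shown to be the fastest path of this carbonyl oxide.

Throughout, unless something else is named, barriers are counted from the minimum at the reactant end of the path and given in electronic energy, in the gas phase, at B3LYP-D3(BJ)/def2-SVP. For the bonds, bond orders are Wiberg bond orders in the IAO basis and charges are IAO charges. Along the path, attention belongs on H8 and its two bonds, H8-C8 and H8-O2. The point at 5% of the stretch of the path in which the bonds change has an electronic energy at B3LYP-D3(BJ)/def2-SVP in the gas phase of 5.1 kcal/mol above the minimum at the reactant end of the path, with 1.89 Å for H8-O2 (bond order 0.07), 1.12 Å for H8-C8 (0.84).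

Where does the transition state lie? 36% of the stretch of the path in which the bonds change lies before the transition state. How high does the path climb to reach it? The step has a barrier that comes to 14.4 kcal/mol above the minimum at the reactant end of the path, in electronic energy at B3LYP-D3(BJ)/def2-SVP in the gas phase, beside a barrier that comes to 14.4 kcal/mol above the minimum at the reactant end of the path, in electronic energy at ωB97M-V/def2-TZVP//B3LYP-D3(BJ)/def2-SVP in the gas phase. How far have the forming and breaking bonds changed at the transition state? The two forming and breaking bonds have made 42% of their change in bond order at the transition state, on average: by that measure (under 40% early, over 60% late) it is central; where it lies on the way, in per cent of the stretch, is another measure. The path has a single stage.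

H8-C8 and H8-O2 are again the bonds to read, now on the far side of the transition state. The point at 52% of the stretch of the path in which the bonds change has an electronic energy at B3LYP-D3(BJ)/def2-SVP in the gas phase of 5.9 kcal/mol above the minimum at the reactant end of the path, with 1.11 Å for H8-O2 (bond order 0.63), 1.57 Å for H8-C8 (0.22). The point at 52% of that stretch is not the path's end: its energy stands 24.1 kcal/mol above the minimum at the product end of the path. The step comes with a reaction energy of -18.2 kcal/mol between the minima at the two ends of the path, in electronic energy at B3LYP-D3(BJ)/def2-SVP in the gas phase.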